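`N/[CH:8]=[CH:6]/[CH3:2].C/[N:7]=[CH:4]\N`

Which bonds have to be made and broken among C4, C8, N7, C2 and H2 can be read from the reaction as drawn: `N/[CH:8]=[CH:6]/[CH3:2].C/[N:7]=[CH:4]\N>>C[NH:7][CH:4](N)[CH:8](N)[CH:6]=[CH2:2]`. Steps of two public data sets, computed anew, with the same pattern of forming, breaking and order-changing bonds between the same elements make up its class. The alkene `[CH3:2]/[CH:6]=[CH:8]/N` is a chain of three carbons: C2 is a methyl carbon with H2 among its three hydrogens, C6 bears one hydrogen, and C8 bears one hydrogen and an amino group. Its double bond joins C8 and C6 and is drawn trans, with the amino group and C2 on opposite sides. The amidine `C/[N:7]=[CH:4]\N` has its double bond between N7 and C4; N7 bears a methyl group, and C4 bears one hydrogen and an amino group. That methyl group and that amino group are drawn on the same side of the double bond. Neither molecule carries a formal charge, and neither holds a ring as drawn. Two bonds form between the molecules: C4-C8 joins the amidine carbon to the amino-bearing alkene carbon, and N7-H2 gives N7 the hydrogen taken from C2. C2-H2 breaks. C8-C6 drops to a single bond, C2-C6 rises to a double bond, and C4-N7 drops to a single bond. At the saddle point the reacting atoms H2, C2, C6, C8, C4 and N7 form a ring of six atoms. The two amino groups and the methyl group on N7 take part in none of the changing bonds. In the product `[CH2:2]=[CH:6][CH:8](N)[CH:4](N)[NH:7]C`, the new C4-C8 bond links two carbons that each bear an amino group and one hydrogen, N7 is a secondary amine nitrogen, and C2 is a methylene end. C4 and C8 are both stereocentres, drawn with no configuration. Counted from the separated molecules: electronic energies, gas phase, geometries from B3LYP-D3(BJ)/def2-SVP throughout. +1.9 kcal/mol: by so much this step's barrier moves from M06-2X/def2-TZVP, 41.2 kcal/mol, to ωB97M-V/def2-TZVP, 43.1 kcal/mol. Its class, 52 steps computed alike, has a median of +1.4 kcal/mol for that change, with eight of ten from +0.3 kcal/mol to +2.1 kcal/mol: this step lies inside that span. The barrier at M06-2X/def2-TZVP with the class's median added came within 1.1 kcal/mol of the barrier at ωB97M-V/def2-TZVP in eight of ten or more of these steps: allow for as much on a next step of the class. This step's own sum, 42.6 kcal/mol, misses its barrier at ωB97M-V/def2-TZVP by 0.5 kcal/mol: within the allowance; with nothing added the two barriers lie 1.9 kcal/mol apart; this step is itself among the 52 steps counted.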